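The bonds to be made and broken are read from the labels of the reaction as drawn: `c1ccc([N-:8][N+:4]#[CH:3])cc1.CO[CH:7]=[CH2:5]>>CO[C@@H:7]1[CH:3]=[N:4][N:8](c2ccccc2)[CH2:5]1`. The step drawn here, read from left to right, is a 1,3-dipolar cycloaddition of a nitrile imine to an alkene. The nitrile imine `[CH:3]#[N+:4][N-:8]c1ccccc1` is a chain of three atoms, C3, N4 and N8. C3 carries one hydrogen and is triply bonded to N4, which bears a formal positive charge, while N8 bears a formal negative charge and the phenyl group. The alkene `[CH2:5]=[CH:7]OC` is methyl vinyl ether: C7 carries the methoxy group and one hydrogen, and C5 is the methylene end. Two bonds form, C3-C7 and N8-C5, and each joins one end of the chain to one carbon of the alkene. C7-C5 drops to a single bond. C3-N4 is drawn as a double bond in the product `CO[C@@H:7]1[CH:3]=[N:4][N:8](c2ccccc2)[CH2:5]1`, where no formal charge remains. That product is a ring of five atoms, in the order C7, C3, N4, N8, C5, and C7 is a stereocentre drawn with one configuration. Nothing was optimised in a solvent model: the gas-phase geometries are kept, and the energy in such a model is computed on them as they are; all barriers rest on electronic energies from B3LYP-D3(BJ)/def2-SVP; as its zero a barrier has the separated molecules. This step has a barrier of 7.0 kcal/mol in the gas phase and one of 8.7 kcal/mol in a conductor-like polarizable continuum model of acetonitrile; the shift with the change of medium is +1.7 kcal/mol. Among the steps counted for the class, 217 in all, the shift of the barrier has +2.2 kcal/mol as its median and +1.4 kcal/mol to +3.0 kcal/mol as the span of eight in ten; this step is one of the counted; it lies within that span. Where a further step of this class comes in, the barrier in the conductor-like model of acetonitrile is estimated as the one in the gas phase plus 2.2 kcal/mol; the margin on that is 0.8 kcal/mol, the span's greatest distance from the median; the margin speaks of the shift alone and leaves open whether the continuum model is right. Carried out on this step, the rule gives 7.0 kcal/mol plus 2.2 kcal/mol, that is 9.2 kcal/mol; the barrier computed in the conductor-like model of acetonitrile is 8.7 kcal/mol, and that leaves 0.5 kcal/mol, inside the margin; without the 2.2 kcal/mol of the rule the gap is 1.7 kcal/mol.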